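In `Fc1ccc(C[S@H+:5][SiH2-:3])cc1>>Fc1ccc(C[S:5][SiH3:3])cc1` one bond has to be made, Si3-H5, and one has to be broken, S5-H5. The step drawn here, read from left to right, is a shift of a hydrogen from sulfur to silicon in the Lewis adduct of a silylene with a single thiol molecule, the second half of the insertion into the S-H bond, computed in the gas phase.

Before any number, read the left side with care. S5 carries H5, Si3 and the methylene carbon of a benzyl group whose ring has fluorine in the para position. Si3 carries two hydrogens of its own. The drawing puts a formal plus charge on S5 and a formal minus charge on Si3, and the right side shows neither. S5 and Si3 are bonded on both sides of the arrow, so H5 moves between two neighbours. On the right, Si3 holds three hydrogens and S5 holds two links, one to Si3 and one to the methylene carbon.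

A sceptic wants several things established, and the drawing settles none of them. How stretched are the two bonds at the saddle point? Has one of them changed further than the other there? What becomes of the drawn charges? How high is the climb, and where does the step end?

Take the geometry. The transition state has 1.68 Å for Si3-H5 and 1.60 Å for S5-H5 at the transition state. Those distances need a yardstick. The reactant end of the path has S5-H5 at 1.36 Å at the reactant end of the path, and the product end has Si3-H5 at 1.49 Å at the product end of the path.

How much of each bond is present at the saddle point? That question needs a definition. Bond orders are Wiberg bond orders in the IAO basis and charges are IAO charges, at B3LYP-D3(BJ)/def2-SVP. The transition state holds Si3-H5 with a bond order of 0.51 at the transition state and S5-H5 with a bond order of 0.46. Measured against the two ends, Si3-H5 has made 55% of its change in bond order, and S5-H5 has made 54% of its change in bond order. Does either bond stand further on? Si3-H5 and S5-H5 are about equally far along at the transition state. The same structure has a synchronicity of 0.99 at the transition state.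

What of the link between the two heavy atoms? Si3-S5 is drawn as a single bond on both sides. The saddle point has Si3-S5 with a bond order of 0.78 at the transition state.

Where between reactant and product does this structure lie? The transition state is central, and along the path the bonds change in one stage.

Now the drawn charges, which have to be checked at both points. The path opens with 0.21 e on S5 at the reactant end of the path and -0.08 e on Si3. The transition state has -0.02 e on S5 at the transition state and 0.16 e on Si3. For the moving atom the same two points give 0.10 e on H5 at the reactant end of the path and 0.06 e on H5 at the transition state.

Only the energies remain open. Energies are given in free energy (low modes after Grimme, 1 M) at ωB97M-V/def2-TZVP//B3LYP-D3(BJ)/def2-SVP in the gas phase and a barrier is counted from the reactant at its lowest located minimum, unless something else is named. For this shift the calculation gives a barrier of 16.8 kcal/mol at ωB97M-V/def2-TZVP//B3LYP-D3(BJ)/def2-SVP in the gas phase, in free energy (low modes after Grimme, 1 M), above the reactant at its lowest located minimum. And where does the step end? It closes with a reaction energy of -44.5 kcal/mol at ωB97M-V/def2-TZVP//B3LYP-D3(BJ)/def2-SVP in the gas phase, in free energy (low modes after Grimme, 1 M), between the reactant and the product, each at its lowest located minimum.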